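`CC[CH:6]=[C:3]=O.O=[C:2]=[CH:5]F`

C6-C2 and C3-C5 have to be made, while C6-C3 and C5-C2 each drop to a single bond, in `CC[CH:6]=[C:3]=O.O=[C:2]=[CH:5]F>>CC[C@H:6]1[C:3](=O)[C@H:5](F)[C:2]1=O`: what stands on each side of this step, and what sits at the reacting atoms?

The step drawn here, read from left to right, is a [2+2] cycloaddition of two ketenes to a cyclobutane-1,3-dione.

On the left stand two separate molecules. In `CC[CH:6]=[C:3]=O`, C6 carries an ethyl group and a hydrogen and is double-bonded to C3, which is double-bonded to its oxygen. In `O=[C:2]=[CH:5]F`, C5 carries a fluorine and a hydrogen and is double-bonded to C2, which is double-bonded to its oxygen. On the right stands one molecule, `CC[C@H:6]1[C:3](=O)[C@H:5](F)[C:2]1=O`, with a four-membered ring of C6, C3, C5 and C2 in that order. The new bond C6-C2 joins the ethyl-bearing carbon to a carbonyl carbon, and the new bond C3-C5 joins the other carbonyl carbon to the fluorine-bearing carbon. C3 and C2 stand opposite each other as the ring's carbonyl carbons. C6 and C5 are both drawn as stereocentres.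

Both levels are run on one set of geometries, from B3LYP-D3(BJ)/def2-SVP; all energies are electronic energies in the gas phase; by reaction energy is meant the difference between the separate, relaxed molecules of the two sides.

This step's reaction energy is -31.3 kcal/mol at B3LYP/def2-SVP and -36.8 kcal/mol at B3LYP-D3(BJ)/def2-SVP; the shift is -5.5 kcal/mol.

Among the 52 steps counted for this class, the median shift is -7.3 kcal/mol and eight of ten fall between -7.9 kcal/mol and -5.2 kcal/mol; not among those counted, this step lies inside that span.

Given a further step of the class, take 7.3 kcal/mol off the value at B3LYP/def2-SVP, and the result estimates its reaction energy at B3LYP-D3(BJ)/def2-SVP, with a margin of 2.1 kcal/mol (how far the span above reaches from its median); the margin tells how well the one level can stand in for the other in this class, not how accurate either is.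

Worked on this step, -31.3 kcal/mol less 7.3 kcal/mol makes -38.6 kcal/mol, against -36.8 kcal/mol at B3LYP-D3(BJ)/def2-SVP; the difference, 1.8 kcal/mol, is inside the margin.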